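`[H]/N=[C:4](/C)[C:2](C)(CC)/[CH:8]=[N:9]/[H]`

C2 is a quaternary carbon: it carries a methyl group, an ethyl group and two further carbons, C4 and C8, each of which belongs to a carbon-nitrogen double bond. C4 bears a methyl group and is double-bonded to a nitrogen with one hydrogen on it. C8 bears one hydrogen and is double-bonded to N9, which also has one hydrogen. The reaction as drawn is `[H]/N=[C:4](/C)[C:2](C)(CC)/[CH:8]=[N:9]/[H]>>[H]/N=[C:4](/C)[NH:9]/[CH:8]=[C:2](\C)CC`. By its class are meant the steps of two public data sets, computed anew, that share its pattern of bonds formed, broken and changed in order between the same elements.

What kind of change is this on the whole? Neither molecule carries a formal charge, and neither holds a ring as drawn. Both contain seven carbons and two nitrogens, so the step is an isomerisation.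

Which bonds change? C4 moves from C2 to N9: C4-C2 breaks, and N9-C4 forms as a new bond. One bond is lost and one is made in this step. C2-C8 rises to a double bond, and N9-C8 drops to a single bond. The migrating carbon takes its methyl group and its doubly bonded nitrogen along, and those two bonds stay as drawn.

Which atoms make up the reacting core? C4, C2, C8 and N9 are the atoms whose bonding changes, and at the saddle point they form a ring of four atoms.

What is new in the product? N9 now links C4 and C8 and keeps its hydrogen. C4 bears two nitrogens, and the methyl and ethyl groups on C2 now sit on the end of a carbon-carbon double bond.

The geometries come from B3LYP-D3(BJ)/def2-SVP; the barriers, electronic energies in the gas phase, count from the minimum at the reactant end of the path.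

This step's barrier is 58.2 kcal/mol at B3LYP/def2-SVP and 59.1 kcal/mol at B3LYP-D3(BJ)/def2-SVP: it moves by +0.9 kcal/mol. That move has a median of -0.1 kcal/mol in its class (282 steps computed alike) and runs from -0.8 kcal/mol to +0.5 kcal/mol in eight of ten: this step lies over the upper end of that span. A small median move, -0.1 kcal/mol: what counts on a next step of this class computed alike is the allowance, 0.7 kcal/mol around the barrier at B3LYP/def2-SVP with the median added: it held in eight of ten or more of these steps. For this step the sum did not come within the allowance: 58.1 kcal/mol, 1.0 kcal/mol from its barrier at B3LYP-D3(BJ)/def2-SVP; without the median added the miss is 0.9 kcal/mol; this step is one of the 282 steps counted.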